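`COC(=O)CC/[C:1]([CH2:2]CC(=O)OC)=[O+:4]/[O-:9]`

Look for H2-O9, which has to be made, and H2-C2, which has to be broken, in this reaction: `COC(=O)CC/[C:1]([CH2:2]CC(=O)OC)=[O+:4]/[O-:9]>>COC(=O)CC/[C:1](=[CH:2]/CC(=O)OC)[O:4][OH:9]`. As drawn, from left to right, this step is a 1,4-shift of a hydrogen from the syn alkyl group of a carbonyl oxide to its end oxygen. What is the starting molecule? It is a carbonyl oxide in which the carbon C1 is bonded to O4 and to two arms that are identical as drawn. Each arm is a chain of two methylene carbons that ends in a methyl ester group. Where is C2? It is the methylene carbon of one arm that is bonded directly to C1, and it carries H2, a second hydrogen and the other methylene carbon of that arm. And the oxygens? O4 stands between C1 and O9 and has the formal positive charge, while O9 is the end atom, with a single bond and the formal negative charge. Once H2 has exchanged C2 for O9, what else has to change in the drawing? C2-C1 rises to a double bond, and C1-O4 drops to a single bond. What is new in the product? C1 now carries a hydroperoxide group, with the former H2 on O9 at its end, C2 bears one hydrogen, and neither oxygen has a formal charge. In this class one molecule passes through the saddle point; level, geometries and harmonic frequencies: B3LYP-D3(BJ)/def2-SVP, gas phase; both barriers count from the reactant at its lowest located minimum. The energy that vibrations keep at absolute zero, the zero-point energy, differs between starting point and saddle point: that difference is added to the electronic barrier. This step has an electronic barrier of 18.3 kcal/mol; with zero-point energy it stands at 15.4 kcal/mol: a correction of -2.9 kcal/mol. Over 52 counted steps of the class: a median correction of -2.7 kcal/mol, -3.1 kcal/mol to -2.4 kcal/mol for four in five; this step's correction lies inside that range. With 2.7 kcal/mol taken off, the electronic barrier met the barrier with zero-point energy within 0.4 kcal/mol in at least four of five counted steps; the same serves for a further step of the class. Checked on this step itself: 15.6 kcal/mol from the rule, 15.4 kcal/mol from the calculation, a distance of 0.2 kcal/mol, inside the margin.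

How often such an estimate holds was counted on some computed cases of the class; for further cases it may hold less often.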